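Student: How high is the barrier when this peracid hands an oxygen atom to the chloroacrylate, and what does the transition state look like?

Tutor: Let me begin with a forecaster who saw only the drawn structures. The forecaster pictured one oxygen atom passing from the peracid to both carbons of the double bond in a compact cyclic arrangement. It reasoned that the chlorine and the ester group on one alkene carbon would leave the double bond with few electrons to offer. The forecaster thought the trifluoromethyl group would make the peracid a strong electrophile, but it reasoned that this help would be offset by the deactivated alkene and by the entropic cost of the tight arrangement. From that balance it guessed its barrier. The oxygen was expected to come closer to the unsubstituted end of the alkene, so the contact to the substituted carbon should stay long. The forecaster argued that the chlorine lone pairs could steady positive character on that substituted carbon. The proton was expected to move somewhat behind the oxygen, and the forecaster guessed its distance to the carbonyl oxygen on that ground. The forecaster judged that its barrier would push the transition state toward the middle of the path, and it reasoned that bond formation would still be incomplete there.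

Now the molecules themselves. The names are fixed as follows: partner A is `[CH2:2]=[C:3](Cl)C(=O)OC`, which bears C2 and C3, and partner B is `[O:9]=[C:1]([O:7][OH:8])C(F)(F)F`, which bears C1, O7, O8, O9 and H8. As drawn, C2-O8 and C3-O8 form and close the three-membered ring of the epoxide `COC(=O)[C@@:3]1(Cl)[CH2:2][O:8]1`. H8-O9 forms as well, while O8-H8 and O8-O7 break, and the acid `O=C(O)C(F)(F)F` is set free.

Take the geometry of the saddle point next. The optimised structure has C2-O8 at 1.89 Å at the transition state and C3-O8 at 2.31 Å. On the contact to the substituted carbon: the forecast of 2.30 Å for C3-O8 was 0.01 Å too short, which counts as a hit. The proton comes next, and here O8-H8 at the transition state, 1.00 Å, is shorter than H8-O9, 1.74 Å. The blind forecast of 1.42 Å for H8-O9 at the transition state was 0.32 Å too short. The peroxide link is found with O8-O7 at 1.43 Å at the reactant end of the path and O8-O7 at 1.81 Å at the transition state.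

How far has each bond come by then? One convention is needed here: by bond order is meant the Wiberg bond order in the IAO basis, by charge the IAO charge, at B3LYP-D3(BJ)/def2-SVP. For the two bonds at the heart of the oxygen transfer, O8-O7 has covered 46% of the way to its product bond order at the transition state and C2-O8 has covered 44% of the way to its product bond order. At the substituted carbon, C3-O8 has covered 19% of the way to its product bond order. Around the proton, H8-O9 has covered 15% of the way to its product bond order and O8-H8 has covered 0% of the way to its product bond order. Over all five of them, the several forming and breaking bonds have made 25% of their change in bond order on average. Where the saddle point lies on the path is then said plainly: the blind forecast that the transition state would be central does not hold: the transition state is early.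

Last comes your question about the height. A word on the energies: what follows is free energy (harmonic, 1 M) at ωB97M-V/def2-TZVP on geometries from B3LYP-D3(BJ)/def2-SVP in the gas phase wherever nothing else is named, with each barrier counted from the complex of the two partners. For this oxygen transfer the calculation finds a barrier in free energy (harmonic, 1 M) above the complex of the two partners at ωB97M-V/def2-TZVP//B3LYP-D3(BJ)/def2-SVP in the gas phase that comes to 30.9 kcal/mol. Set against that number, the blind forecast of 22.0 kcal/mol for the barrier in free energy (harmonic, 1 M) above the complex of the two partners at ωB97M-V/def2-TZVP//B3LYP-D3(BJ)/def2-SVP in the gas phase was 8.9 kcal/mol too low.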